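On seeing `C1CN(C)CCN1S(c1ccc(c(c1)-c1[nH]c(=O)c2c(O)cc([c:7](c2n1)[CH:3]=[CH2:5])OC)OCC)(=O)=O.C1[CH:6]CCCC1>>CN1CCN(S(=O)(c2cc(-c3nc4c(c(O)cc(OC)[c:7]4[CH:3][CH2:5][CH:6]4CCCCC4)c(=O)[nH]3)c(cc2)OCC)=O)CC1`, the forecaster thought that the cyclohexyl radical should attack the unsubstituted end of the vinyl group at C5. It reasoned that such an attack would leave a stabilised benzylic radical on C3, conjugated with the fused ring at C7. The forecaster concluded that the step should be strongly exothermic with an early transition state.

As drawn, the step is an attack of a carbon radical on the methylene end of a vinyl arene.

What can be read off the drawing itself? The substrate carries its vinyl group as C3 and C5, with C3 on the ring carbon C7, and the cyclohexyl radical has its open valence on C6. C5-C6 forms and C5-C3 becomes a single bond. The product has its radical centre on C3.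

How high should the barrier be? The forecaster thought that the occupied ring positions on both sides of the vinyl group would twist the alkene somewhat out of the ring plane. That twist should cost some conjugation, but C5 should remain open to attack. The forecaster argued that the electron-poor fused core should favour charge transfer from the radical. It expected the methoxy group to push slightly the other way and the two effects to leave ordinary styrene-type reactivity. The forecaster judged that the large substrate should bind the cyclohexyl ring by dispersion before reaction. It reasoned that part of this attraction would be lost at the compact approach geometry, and that the radical centre would begin to pyramidalise. The barrier should therefore sit slightly above the bare intrinsic value for such an addition.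

How long should the forming bond be? Because the transition state should be early, the forecaster expected C5-C6 to be long there, well beyond a normal single bond.

One convention covers all the energies below: values are gas-phase electronic energy, measured from the partners' complex. The energies and structures stem from a neural network potential, OrbMol v2.

How large is the barrier? The addition of the cyclohexyl radical to the substrate has a barrier of 8.3 kcal/mol. The blind guess of 7.0 kcal/mol for the barrier was 1.3 kcal/mol too low. Just one starting conformer and arrangement of the partners was followed.

What energy does the whole step carry? The calculation assigns it a -28.5 kcal/mol reaction energy, from start to end of the path.

How do the bonds of the vinyl link look? The optimised structures have C5-C3 measuring 1.33 Å in the path's first minimum, a C5-C3 distance of 1.36 Å in the transition structure and a C5-C3 distance of 1.49 Å at the product end. Beside the ring, the computed values are a C3-C7 distance of 1.47 Å in the path's first minimum, a C3-C7 distance of 1.46 Å at the saddle point and a C3-C7 distance of 1.40 Å at the product end.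

And the new bond? Its computed values are a C5-C6 distance of 1.54 Å at the path's product end, against a C5-C6 distance of 2.32 Å in the transition structure. The guess of 2.30 Å for C5-C6 proved 0.02 Å too short. The potential was fitted to ωB97M-V with def2-TZVPD.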